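Take the structures as drawn: `O=C([C@@H]1CC(CC)(c2n1c(=O)c(NC1CCC1)n[c:9]2[Cl:3])CC)NCc1ccc(cc1)CN.[O-:8][c:5]1ccccc1>>C1(Nc2c(n3c([c:9]([O:8][c:5]4ccccc4)n2)C(CC)(C[C@H]3C(=O)NCc2ccc(CN)cc2)CC)=O)CCC1.[Cl-:3]`. C9 bears Cl3 and stands in a six-membered ring that holds two nitrogens. One neighbour of C9 is a ring nitrogen, the other a ring carbon shared with a fused five-membered ring. That five-membered ring carries two ethyl groups on the carbon attached to the shared carbon. Further round the six-membered ring sit a cyclobutylamino group and a ring carbonyl. O8 carries the negative charge of the phenoxide and is bonded to C5. In the product O8 is bonded to C9 as well, so C9-O8 is a new bond, and C9-Cl3 is lost, with chloride as the second product. The step is an attack by an anionic nucleophile on an aromatic carbon that bears a halogen.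

What has to be known about this step? How high is its saddle point? Which kind of energy is meant by that height, and counted from what? How far apart do the choices lie?

A figure means nothing until its convention is fixed: barriers start from the isolated molecules, in gas-phase electronic energy, except where stated. The origin of structures and energies is OrbMol v2 (a neural network potential).

Under that convention the saddle point carries a barrier of 10.0 kcal/mol, in electronic energy, above the isolated molecules. What has to be known next concerns the soft vibrations. The treatment of low modes after Grimme gives each vibration an entropy between that of a harmonic oscillator and that of a free rotor, closer to the rotor the softer the vibration, and it leaves zero-point energy and enthalpy harmonic. The barrier measured from the separated molecules goes up by 12.1 kcal/mol as free energy (Grimme's treatment of low modes, at 298 K and 1 atm) replaces electronic energy. The saddle point then carries a barrier of 22.1 kcal/mol, in free energy, above the isolated molecules. The barrier is that of a single initial conformer.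

Is the zero itself beyond question? The two partners also form a minimum of their own, and that gives a second zero. There the same saddle point carries a barrier of 45.2 kcal/mol, in electronic energy, above the complex of the two partners. The electronic barrier is 35.2 kcal/mol higher from the complex of both partners than from the isolated molecules. Its free-energy counterpart comes out as a barrier of 43.4 kcal/mol, in free energy, above the complex of both partners.

What remains is where the step leads. It has a -1.3 kcal/mol reaction energy, in electronic energy, from the first minimum to the last, where the products lie together as one complex (a count from the complex of the reactants, not from the isolated molecules). The potential imitates ωB97M-V with def2-TZVPD. The energy of the saddle point was lowered by three tenths of a kcal/mol, a shift fitted to DFT on steps of this kind.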